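In `CC(C)(C)c1ccc[c:5]([O:9][C:4](C)=[S:7])c1>>CC(C)(C)c1ccc[c:5]([S:7][C:4](C)=[O:9])c1`, the bond to be made is C5-S7 and the bond to be broken is C5-O9.

The step drawn here, read from left to right, is a 1,3 shift of an aryl group from oxygen to sulfur in O-aryl thiono compounds.

What is the starting molecule? It is `C[C:4](=[S:7])[O:9][c:5]1cccc(C(C)(C)C)c1`, a benzene ring with two substituents. Ring carbon C5 carries O9, and a tert-butyl group stands on the ring carbon meta to C5, with one unsubstituted ring carbon between the two.

What sits at the reacting atoms? C5 has two ring neighbours, each bearing hydrogen, and O9 as its third partner. O9 is the bridge between C5 and C4, bound to each by a single bond. C4 bears a methyl group and is joined to S7 by a double bond. S7 is bound to C4 alone.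

What is new in the product? In `C[C:4](=[O:9])[S:7][c:5]1cccc(C(C)(C)C)c1`, C5 bears sulfur, through the new bond C5-S7, and S7 now bridges the ring and C4. C4-O9 rises to a double bond, C4-S7 drops to a single bond, and O9 is left bound to C4 alone.

On geometries from B3LYP-D3(BJ)/def2-SVP throughout: electronic energies in the gas phase, with barriers from the reactant at its lowest located minimum.

46.9 kcal/mol at M06-2X/def2-TZVP, 44.2 kcal/mol at ωB97M-V/def2-TZVP: this step's barrier moves by -2.7 kcal/mol between the two. Its class, 253 steps computed alike, has a median of -2.6 kcal/mol for that change, with eight of ten from -2.8 kcal/mol to -2.4 kcal/mol: this step lies inside that span. For a next step computed alike, put the ωB97M-V/def2-TZVP barrier at the M06-2X/def2-TZVP barrier plus the class's median, allowance 0.2 kcal/mol: for eight of ten or more of the counted steps the allowance was enough. The bare distance between this step's two barriers is 2.7 kcal/mol; adding the median gives 44.3 kcal/mol and leaves 0.1 kcal/mol: within the allowance. This step is itself among the 253 steps counted.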